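`C[C@@H]1CN(C)[C@@H](C)c2cc([CH:6]=[O:2])[nH]c21.[FeH2:7]<-1<-2(<-[P](CC[NH:4]1CC[P:5]2(C)C)(C)C)<-[C-]#[O+]`

The organic partner is an aldehyde, its carbon C6 bonded to a pyrrole ring that is fused to a saturated ring carrying a methylated amine, and it is bound beside an iron dihydride complex, as the step sets out: `C[C@@H]1CN(C)[C@@H](C)c2cc([CH:6]=[O:2])[nH]c21.[FeH2:7]<-1<-2(<-[P](CC[NH:4]1CC[P:5]2(C)C)(C)C)<-[C-]#[O+]>>C[C@@H]1CN(C)[C@@H](C)c2cc([CH2:6][O-:2])[nH]c21.[FeH+:7]<-1<-2(<-[C-]#[O+])<-[NH:4](CC[P:5]1(C)C)CC[P]2(C)C`. At the start the two molecules form one complex. The step is the shift of a hydride from a pincer complex of iron to a carbonyl group, as far as the ion pair. In the drawing an arrow marks a bond for which the ligand gives both electrons. In the starting complex Fe7 carries carbon monoxide and an amine pincer with two dimethylphosphino arms, and the hydrides H7a and H7b are bonded to it as well. The amine nitrogen N4 bears H4. In the drawing C6-H7b forms while Fe7-H7b breaks. Geometries and energies are those of the neural network potential OrbMol v2. The complex was taken as a singlet throughout.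

The forecaster was given the structures, the type of step, the method and a remark on the start, but no number. It reasoned first from the metal: H7b stood opposite the second hydride H7a, which left the Fe7-H7b bond weak and strongly hydridic, and the phosphine arms and the amine fed electron density to iron while the lone carbon monoxide withdrew only modestly, all of which argued for a low barrier. It judged the acceptor less favourable, reasoning that the electron-rich pyrrole ring donated into the carbonyl at C6 and made it a poor electrophile, closer to a vinylogous amide than to a simple aldehyde, and that this pushed both the barrier and the reaction energy up. The forecaster then counted on H4 to form a hydrogen bond to O2 and guide the carbonyl towards H7b, a contact that was to strengthen as charge built on O2, perhaps with help from the proton on the pyrrole nitrogen, and it took this pre-organisation to offset much of the cost of separating charge. With nothing around the ion pair to stabilise it, the forecaster judged the step uphill, though the tight contact between the alkoxide and the cationic iron fragment promised to keep the cost moderate. It reasoned that an endothermic step pointed to a somewhat late saddle point, with H7b well off iron and already far along towards C6.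

OrbMol v2 imitates ωB97M-V/def2-TZVPD, and a small network taught at that level on similar steps corrected its electronic energies. The electronic energies hold no zero-point energy, while a hydrogen moves in this step. Counting starts at the first minimum, with gas-phase electronic energy. The calculation puts a 5.7 kcal/mol barrier on this step. The start is one located arrangement of the partners, in one conformer, which need not be the lowest. The second minimum sits 2.1 kcal/mol above the first, which leaves a barrier that comes to 3.6 kcal/mol for the way back.

C6-H7b measures 1.60 Å at the saddle point, and at the saddle point Fe7-H7b stands at 1.63 Å. O2···H4 is 1.79 Å in the transition state, while N4-H4 is 1.03 Å in the transition state. At the saddle point O2-C6 stands at 1.26 Å, and Fe7-H7a comes to 1.55 Å at the saddle point. Fe7-N4 is 2.06 Å at the transition state, and at the transition state Fe7-P5 reads 2.18 Å. At the end the former aldehyde is an alkoxide on the pyrrole ring, and the iron fragment is a cation. At the end H4 is still on N4 and holds O2, and the two ions lie together as a pair. The drawing omits it, but at the end H7b is still held by Fe7 as well. Bond lengths at the start and the end are left out, as too few were checked.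

The forecast can now be set beside these results. The guess for the barrier, 12.0 kcal/mol, turned out 6.3 kcal/mol too high. On the end minus the start the forecaster offered 6.0 kcal/mol, which is 3.9 kcal/mol too high. The forecast of 1.60 Å for C6-H7b at the transition state met the computed value, and on Fe7-H7b in the transition structure the forecaster said 1.76 Å, which is 0.13 Å too long.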